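Which bonds have to be made, and which have to change, in `COC(=O)[C:2](C#N)=[N+:6]=[N-:1].COC[C:7]#[CH:4]>>COC[C:7]1=[CH:4][C@:2](C#N)(C(=O)OC)[N:6]=[N:1]1`? The step drawn here, read from left to right, is a 1,3-dipolar cycloaddition of a diazo compound to an alkyne. Two bonds form: C2-C4, between the diazo carbon and the terminal carbon of the alkyne, and N1-C7, between the end nitrogen of the diazo group and the inner carbon of the alkyne. C2-N6 drops to a single bond. C4-C7 drops from a triple bond to a double bond.

What does the diazo compound `COC(=O)[C:2](C#N)=[N+:6]=[N-:1]` bring to these bonds? C2 carries a cyano group and a methyl ester, each joined through its own carbon, and it bears no hydrogen. Its third link is the chain to N6 and N1. N6 is drawn with the formal positive charge and N1 with the formal negative charge, and N1 bears nothing beyond N6.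

What does the alkyne `[CH:4]#[C:7]COC` bring? C4 is the end of the triple bond and bears one hydrogen. C7 bears a methoxymethyl group, joined through its methylene carbon. None of the bonds inside that group, the cyano group or the ester group is among those that change.

Which ends meet in the drawn product? C2 meets the alkyne carbon that bears hydrogen, and N1 meets the alkyne carbon that bears the methoxymethyl group.

What is new in `COC[C:7]1=[CH:4][C@:2](C#N)(C(=O)OC)[N:6]=[N:1]1`? A five-membered ring of three carbons and two nitrogens closes. C2 now bears four different groups: the cyano group, the ester group, C4 and N6, and it is drawn as a stereocentre. No formal charge remains on N6 or N1.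

Barriers from the separated molecules, in electronic energy, in the gas phase, on geometries optimised at B3LYP-D3(BJ)/def2-SVP.

15.0 kcal/mol at B3LYP-D3(BJ)/def2-SVP, 20.1 kcal/mol at ωB97M-V/def2-TZVP: this step's barrier moves by +5.1 kcal/mol between the two.

In its class, 226 steps computed alike, the same change comes to +3.7 kcal/mol in the median and to between +2.8 kcal/mol and +6.4 kcal/mol in eight of ten: this step lies inside that span.

A next step of this class computed alike: its barrier at B3LYP-D3(BJ)/def2-SVP plus the class's median, give or take 2.7 kcal/mol, is what to expect at ωB97M-V/def2-TZVP: it held in eight of ten or more of these steps.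

For this step the sum is 18.7 kcal/mol and the barrier at ωB97M-V/def2-TZVP 20.1 kcal/mol: 1.4 kcal/mol apart, within the allowance.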